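The question is which bonds change in `CC(=O)c1ccc([C:3]#[N+:5][S-:2])cc1.C[C:9]#[C:4]Br>>CC(=O)c1ccc(-[c:3]2[n:5][s:2][c:4](Br)[c:9]2C)cc1` and how high the barrier of this step is.

Two bonds have to be made, C3-C9 and S2-C4, and no bond breaks outright. Two triple bonds as drawn, C3-N5 and C9-C4, end up as bonds of a ring.

One reactant is a benzene ring with two groups in para positions: an acetyl group and a three-atom chain. The chain runs from C3, bound to the benzene ring, through N5 to S2, with a triple bond between C3 and N5, a formal positive charge on N5 and a formal negative charge on S2. The two ends of this chain, C3 and S2, take up the new bonds, and N5 stays bonded to both of them.

The other reactant is a short alkyne: C9 bears a methyl group, C4 bears a bromine atom, and a triple bond joins the two carbons. The labels pair the ends: C3 goes to C9, the carbon with the methyl group, and S2 goes to C4, the carbon with the bromine.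

The product has a five-membered ring of one sulfur, one nitrogen and three carbons. Going round it as drawn, the sequence is C3, N5, S2, C4, C9 and back to C3. C3 keeps the benzene ring, C9 its methyl group and C4 its bromine, so all three carbons of the new ring carry a substituent, while the sulfur and the nitrogen carry none. The acetyl group stays as it is, and none of the changing bonds lies in it.

C3-C9 and S2-C4 form in the same step, and one barrier stands between the two reactants and the product. How high is it?

Energies are electronic, at B3LYP-D3(BJ)/def2-SVP; the barrier is counted from the complex of the two partners; each number in a solvent rests on single points at the gas-phase geometries and is set against the gas phase; 0.5 kcal/mol or less counts as about the same. For this step the calculation finds a barrier of 18.7 kcal/mol in the gas phase. For acetonitrile, the conductor-like model raises the barrier by 0.7 kcal/mol; SMD raises it by 0.6 kcal/mol. For toluene, the conductor-like model raises the barrier by 0.4 kcal/mol; SMD raises it by 0.2 kcal/mol: both count as about the same as in the gas phase. In the conductor-like model the barrier comes out about the same in acetonitrile and in toluene: 0.3 kcal/mol apart. The charges are IAO charges. The labelled atoms are, as drawn, C3, N5 and S2 of the three-atom chain and C9 and C4 of the alkyne; C3-C9 and S2-C4 form at them, while C3-N5 and C9-C4 go from triple bonds to bonds of the ring. At the transition state the labelled atoms bear about as much charge, signs aside, as at the reactant end of the path. Of every 100 steps computed alike whose labelled atoms bear about as much charge, signs aside, at the transition state, acetonitrile in the conductor-like model lowers the barrier in 46, leaves it about the same in 36 and raises it in 18: this step is one of the 18 with the higher barrier; in SMD acetonitrile raises this step's barrier.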